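The bonds that change are read from this step of a benzene-capped ruthenium hydride and a ketone: `CCNCC#CCC[C:7]([C@]([OH:4])(c1ccccc1)C1CCC1)=[O:3].[RuH:8]<-1<-2<-3<-4<-5<-6([O:6]CC[NH:1]6C)<-[cH]6[cH]5[cH]1[cH]4[cH]3[cH]62>>CCNCC#CCC[C@H:7]([C@]([OH:4])(c1ccccc1)C1CCC1)[OH:3].[Ru:8]1<-2<-3<-4<-5<-6([N:1](C)CC[O:6]1)<-[cH]1[cH]6[cH]2[cH]5[cH]3[cH]41`. In the drawing C7-H8 and O3-H1 form while Ru8-H8 and N1-H1 break. As drawn, the step is a transfer of two hydrogens, one from ruthenium and one from nitrogen, to a carbonyl group. Arrows in the drawing mark ligand atoms that lend electrons to the metal, and neighbouring carbons with arrows are held side-on as one unit. The energies and geometries come from a neural network potential named OrbMol v2. At the start Ru8 bears benzene and an amino alkoxide. The metal also carries the hydride H8, and N1 bears H1 and a methyl group, while an ethylene bridge joins N1 to O6, forming a chelate ring at Ru8. The ketone carbon C7 bears O3 and a carbon that carries a hydroxyl group with H4, a phenyl ring and a cyclobutyl ring. Its other substituent is a chain with an alkyne, ending in an ethylamino group. After the step the ketone is an alcohol with C7 as a new stereocentre, and the metal is a ruthenium amide alkoxide with its benzene ring in place. The two molecules lie together as a single complex at the start and at the end.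

The forecaster was given the structures, the type of step, the method and a remark on the start, but no number. The forecaster took the neutral benzene-capped metal hydride for a strong hydride donor, and it reasoned that the amino alkoxide chelate pushed electron density onto Ru8, with O6 making H8 more hydridic than a simple amine ligand would. It judged the N1-H1 proton acidic enough to hold O3, which placed the carbonyl in a ring arrangement before reaction, and it expected a concerted but asynchronous transfer, with the hydride moving to C7 first and the proton following late. It reasoned that the neighbouring hydroxyl polarised the carbonyl through a hydrogen bond to O3 yet stabilised the starting complex too, that the quaternary carbon crowded C7 against the benzene ring, and that the remote amino alkyne chain stayed a spectator. It expected a small barrier, counted as it was from the assembled complex with no entropy term. It judged the product a coordinatively unsaturated metal amide, helped by donation from N1 and O6, and expected slight exothermicity, as the unsaturated fragment was costly even though the alcohol could stay hydrogen-bonded to it. The forecaster concluded that the saddle point came fairly early, with Ru8-H8 only modestly stretched and C7-H8 still long.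

The energies come first. OrbMol v2 was fitted to ωB97M-V/def2-TZVPD, and a small network trained at this level on similar steps corrected its electronic energies. The electronic energies include no zero-point energy, while a hydrogen moves in this step. Values are gas-phase electronic energy, measured from the starting form. The path crosses a saddle point 16.5 kcal/mol above the start. A single arrangement and conformer of the partners was followed, and a lower one may exist. The forecast of 8.0 kcal/mol for the barrier proved 8.5 kcal/mol too low. Counted from the start, the final form is 1.5 kcal/mol lower, and the profile gives 18.0 kcal/mol for the reverse step. On the end minus the start the forecaster said -3.0 kcal/mol, which is 1.5 kcal/mol too low.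

The geometry comes next, with the labels of the drawing. Which hydrogen leads the transfer? The hydride still bridges metal and carbon at the transition state, nearer to carbon, while the proton is on the move. At the saddle point C7-H8 stands at 1.19 Å. The guess for C7-H8 in the transition state, 1.58 Å, was 0.39 Å too long. Ru8-H8 is 1.87 Å at the saddle. The guess for Ru8-H8 at the saddle point, 1.73 Å, proved 0.14 Å too short. O3-H1 is 1.22 Å in the transition state, and N1-H1 measures 1.27 Å at the saddle point. At the saddle point O3-C7 is 1.34 Å, and Ru8-N1 is 2.09 Å at the saddle. The angle Ru8-H8-C7 measures 154° at the saddle, and the angle N1-H1-O3 measures 169° in the transition structure. The hydroxyl hydrogen H4 is followed through the step as well. Before the step the distance H4···O6 is 1.7 Å, at the transition state 1.8 Å, after the step 1.8 Å. Is the transfer a single event? The path runs through to the alcohol, and it is less sure that no ion pair, with the hydride alone moved, lies on the way behind a saddle point of its own. Bond lengths at the start and the end are left out, as too few were checked.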